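`O=[CH:5][CH2:6][CH2:3][CH:9]=O`

A: Start with the ring of four reacting atoms: C5, C6, C3 and C9. In `O=[CH:5][CH2:6][CH2:3][CH:9]=O` the chain runs C5, C6, C3, C9. Three sides of the ring are bonds of that chain, and each end carbon carries an aldehyde oxygen. The fourth side, between the two aldehyde carbons, is open.

B: And the products are `[CH2:6]=[CH2:3]` and `O=[CH:5][CH:9]=O`. Which sides of the ring have to change for that?

A: C9-C5 forms, and it joins the two aldehyde carbons into the dialdehyde product. C6-C5 breaks and C9-C3 breaks, which frees the two methylene carbons. C3-C6 rises to a double bond.

B: The drawn reactant is symmetric, the two breaking bonds being mirror images of each other in the formula. Do they go one after the other? Where on the path does the top lie, and how high is it?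

A: Two conventions, then we walk. On the bonds, by bond order is meant the Wiberg bond order in the IAO basis, by charge the IAO charge. On the energies, what follows is electronic energy at B3LYP-D3(BJ)/def2-SVP in the gas phase wherever nothing else is named, with each barrier counted from the minimum at the reactant end of the path.

B: Take a point on the way up. What I want to see there is each of the two chain bonds beside the open side of the ring.

A: In the calculation, at 24% of the stretch of the path in which the bonds change the electronic energy at B3LYP-D3(BJ)/def2-SVP in the gas phase is 51.2 kcal/mol above the minimum at the reactant end of the path, with C9-C5 at 2.16 Å (bond order 0.11), C9-C3 at 1.51 Å (0.96), C6-C5 at 1.94 Å (0.72).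

B: The two breaking bonds can be read side by side there. Is there a computed statement on their sequence over the whole path?

A: Yes: along the path C6-C5 changes before C9-C3.

B: Then the top. Where is it located?

A: By the computed path, the transition state comes at 57% of the stretch of the path in which the bonds change.

B: And its character, reckoned from the bonds?

A: Here, judged by how far the bond changes have come, the transition state is central.

B: How do the breaking bonds stand against each other at that very point?

A: The bond orders show that at the transition state, C6-C5 is further along than C9-C3.

B: Now the height.

A: The saddle point stands for an 87.1 kcal/mol barrier in electronic energy above the minimum at the reactant end of the path at B3LYP-D3(BJ)/def2-SVP in the gas phase.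

B: Is there a second opinion on the same geometry?

A: A single-point energy yields an 87.8 kcal/mol barrier in electronic energy above the minimum at the reactant end of the path at ωB97M-V/def2-TZVP//B3LYP-D3(BJ)/def2-SVP in the gas phase.

B: Is there any resting place on the way, or is it one pass?

A: According to the profile, the path has a single stage.

B: Then finish at the product end. What to look at there is the bond between the aldehyde carbons, and the distances from them to the two methylene carbons.

A: Close to the end of the bond changes, at 97% of the stretch of the path in which the bonds change the electronic energy at B3LYP-D3(BJ)/def2-SVP in the gas phase is 50.1 kcal/mol above the minimum at the reactant end of the path, with C9-C5 at 1.55 Å (bond order 0.91), C9-C3 at 2.30 Å (0.10), C6-C5 at 2.45 Å (0.05).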